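Start with the groups around the reacting atoms in `Cl[C:9]1=[CH:3]C[CH:7]=[CH:1]1.C1CC([CH:6]=[O:8])C1>>Cl[C:9]1=[CH:1][C@@H:7]2C[C@H:3]1[O:8][C@@H:6]2C1CCC1`. Chlorine sits on C9, and C9 is bonded to C3, one end of the diene. The other end is C7, and a ring methylene links C3 and C7 in a ring of five atoms. On the aldehyde, a cyclobutyl group sits on C6, the carbonyl carbon, which is double-bonded to O8.

As drawn, from left to right, this step is a hetero-Diels-Alder reaction of a diene with a heterodienophile.

What has to change? Two bonds form: C7-C6 and C3-O8. C6-O8 drops to a single bond, as do C9-C3 and C7-C1, and C1-C9 rises to a double bond.

What would you guess for the climb? From the structures one would expect the chlorine on C9 to withdraw electron density inductively and to make the diene slightly less reactive. The forecaster reasoned that an unactivated alkyl aldehyde made a poor dienophile. It thought carbonyl groups were weak dienophiles because the carbon-oxygen double bond was strong. For the overall energy, the forecaster reasoned that two new sigma bonds would pay for two lost pi bonds. It expected the oxygen-bridged bicyclic framework to cost part of that gain and the step to stay moderately downhill.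

Before any number, note that energies are given in electronic energy at ωB97M-V/def2-TZVP//B3LYP-D3(BJ)/def2-SVP in the gas phase and a barrier is counted from the separated molecules, unless something else is named. How high is the saddle point? The calculation gives a barrier of 20.9 kcal/mol above the separated molecules, in electronic energy at ωB97M-V/def2-TZVP//B3LYP-D3(BJ)/def2-SVP in the gas phase. The blind forecast of 28.0 kcal/mol for the barrier in electronic energy above the separated molecules at ωB97M-V/def2-TZVP//B3LYP-D3(BJ)/def2-SVP in the gas phase came out 7.1 kcal/mol too high.

Now walk through the kinds of energy. With zero-point energy you have a barrier of 22.9 kcal/mol above the separated molecules, in electronic energy with zero-point energy at ωB97M-V/def2-TZVP//B3LYP-D3(BJ)/def2-SVP in the gas phase. Next comes a barrier of 22.1 kcal/mol above the separated molecules, in enthalpy at ωB97M-V/def2-TZVP//B3LYP-D3(BJ)/def2-SVP in the gas phase. What is the free energy of activation? It is the difference in Gibbs free energy between the saddle point and the starting point of the count, the quantity that enters a rate constant. The harmonic treatment gives a barrier of 36.5 kcal/mol above the separated molecules, in free energy (harmonic, 1 atm) at ωB97M-V/def2-TZVP//B3LYP-D3(BJ)/def2-SVP in the gas phase. Treat the low modes after Grimme and you get a barrier of 36.9 kcal/mol above the separated molecules, in free energy (low modes after Grimme, 1 atm) at ωB97M-V/def2-TZVP//B3LYP-D3(BJ)/def2-SVP in the gas phase. Change the standard state and the harmonic treatment comes to a barrier of 34.6 kcal/mol above the separated molecules, in free energy (harmonic, 1 M) at ωB97M-V/def2-TZVP//B3LYP-D3(BJ)/def2-SVP in the gas phase. The low-mode treatment then stands at a barrier of 35.0 kcal/mol above the separated molecules, in free energy (low modes after Grimme, 1 M) at ωB97M-V/def2-TZVP//B3LYP-D3(BJ)/def2-SVP in the gas phase.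

Where do you start counting? A second starting point gives a barrier of 26.8 kcal/mol above the complex of the two partners, in electronic energy at ωB97M-V/def2-TZVP//B3LYP-D3(BJ)/def2-SVP in the gas phase. The low-mode treatment gives a barrier of 29.6 kcal/mol above the complex of the two partners, in free energy (low modes after Grimme, 1 atm) at ωB97M-V/def2-TZVP//B3LYP-D3(BJ)/def2-SVP in the gas phase. How far apart do the two zeros lie? Counted from the complex of the two partners the barrier in electronic energy at B3LYP-D3(BJ)/def2-SVP in the gas phase is 8.5 kcal/mol higher than counted from the separated molecules. One caution: in a basis of this size each partner borrows the other's basis functions once the two are close, which lowers the complex and the transition state by a few kcal/mol against the separated molecules (basis-set superposition).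

Where does the step lead? The step has a reaction energy that comes to -12.4 kcal/mol between the separate, relaxed molecules of the two sides, in electronic energy at ωB97M-V/def2-TZVP//B3LYP-D3(BJ)/def2-SVP in the gas phase. The blind forecast of -11.0 kcal/mol for the reaction energy in electronic energy between the separate, relaxed molecules of the two sides at ωB97M-V/def2-TZVP//B3LYP-D3(BJ)/def2-SVP in the gas phase came out 1.4 kcal/mol too high, which counts as a hit. The path shows a reaction energy that comes to -6.2 kcal/mol between the minima at the two ends of the path, in electronic energy at ωB97M-V/def2-TZVP//B3LYP-D3(BJ)/def2-SVP in the gas phase. It also shows a reaction energy that comes to -1.5 kcal/mol between the minima at the two ends of the path, in electronic energy at B3LYP-D3(BJ)/def2-SVP in the gas phase.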